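Notes to self on the vinyl shift in `C=[CH:1][C:6](=O)/[N:2]=[C:5](/C)O>>C=[CH:1][C@:5](C)(O)[N:2]=[C:6]=O`. The forecaster had the two structures, the bonds that change, the level and the medium. It had no energy, no geometry and no bond order from the calculation.

What the drawings say. In `C=[CH:1][C:6](=O)/[N:2]=[C:5](/C)O` the vinyl carbon C1 sits on the acyl carbon C6, and N2 links C6 to C5, the carbon that carries the methyl group and the hydroxyl group. In `C=[CH:1][C@:5](C)(O)[N:2]=[C:6]=O` C1 sits on C5. C6 is left as the middle carbon of an isocyanate group. C5-C1 forms and C6-C1 breaks. C1, C6, N2 and C5 are the reacting atoms, and at the transition state they form a ring of four atoms.

Now the forecast. The forecaster reasoned that C1 keeps one face toward both ends, and that such a shift would have no helpful orbital match. It expected the tight ring to cost energy on top of that. The forecaster thought that the vinyl group could spread out whatever character builds on C1, and it expected this to soften the barrier only in part. The barrier should therefore be very large in its view. For the geometry it expected a nearly symmetric picture, with both bonds stretched. The forecaster argued that C5-C1 should be the slightly longer of the two, since bond making to the more substituted C5 would lag a little. With making and breaking roughly in balance, it guessed a central transition state.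

On to the computed structure, geometry first. At the start the optimised minimum has C6-C1 measuring 1.49 Å at the reactant end of the path. The new bond ends up as C5-C1 measuring 1.52 Å at the product end of the path. At the saddle point the calculation finds C5-C1 measuring 2.00 Å at the transition state. For this bond, the forecast of 2.15 Å for C5-C1 is 0.15 Å longer than the calculated value and counts as a hit. The other side of the ring shows C6-C1 measuring 1.79 Å. The forecast of 2.05 Å for C6-C1 is 0.26 Å longer than the calculated value.

How far have the bonds come? A convention to fix beforehand: the bond orders are of Wiberg's kind, in the IAO basis and the charges are IAO charges, at B3LYP-D3(BJ)/def2-SVP. By that measure C5-C1 has made 40% of its change in bond order at the transition state, and C6-C1 has made 45% of its change in bond order. The hinge bonds show a bond order of 1.47 for C6-N2 and a bond order of 1.10 for C5-N2. As for timing, along the path C6-C1 and C5-C1 change together, and the path has a single stage. The computed index is a synchronicity of 0.94 at the transition state. Over both bonds, the two forming and breaking bonds have made 42% of their change in bond order on average at the transition state. On where the saddle point lies: the blind forecast that the transition state would be central holds: the saddle point is central.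

Energies come at the end. The convention: energies are given in electronic energy at ωB97M-V/def2-TZVP//B3LYP-D3(BJ)/def2-SVP in the gas phase, unless something else is named, and a barrier is counted from the minimum at the reactant end of the path. The two ends of the path are separated by a 1.0 kcal/mol reaction energy in electronic energy between the minima at the two ends of the path at ωB97M-V/def2-TZVP//B3LYP-D3(BJ)/def2-SVP in the gas phase. A check with another functional yields a barrier in electronic energy above the minimum at the reactant end of the path at M06-2X/def2-TZVP//B3LYP-D3(BJ)/def2-SVP in the gas phase that comes to 68.0 kcal/mol. The number to remember is a barrier in electronic energy above the minimum at the reactant end of the path at ωB97M-V/def2-TZVP//B3LYP-D3(BJ)/def2-SVP in the gas phase that comes to 67.4 kcal/mol. Set against that value, the blind forecast of 48.0 kcal/mol for the barrier in electronic energy above the minimum at the reactant end of the path at ωB97M-V/def2-TZVP//B3LYP-D3(BJ)/def2-SVP in the gas phase lies 19.4 kcal/mol under the calculated value.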